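A: The forecaster's first thought on seeing `C[C:8]1(C)[S:6][CH:2]=[CH:1][CH:4]=[C:3]1c1ccccc1F>>C[C:8](C)=[C:3](c1ccccc1F)/[CH:4]=[CH:1]\[CH:2]=[S:6]` was that S6-C8 should be the bond to go.

B: What can be read off the drawing itself?

A: The ring has six atoms: S6, C2, C1, C4, C3 and C8. C8 is saturated and bears two methyl groups, and C3 bears an ortho-fluorophenyl group. On the right the ring is gone, S6 is a terminal atom doubly bonded to C2, and C8 is doubly bonded to C3.

B: So S6-C8 breaks, and the double bonds shift along the chain?

A: Yes. C8-C3, C4-C1 and S6-C2 each rise to a double bond, while C3-C4 and C1-C2 each drop to a single bond. As drawn, from left to right, this step is a six-electron ring opening of a 2H-thiopyran, in which the bond from sulfur to the saturated ring carbon breaks, to an open-chain thiocarbonyl compound with a cis middle double bond.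

B: Where did the forecaster place the energetic price of that change?

A: The forecaster reasoned that the real price lay in the thiocarbonyl end. It expected the new carbon-sulfur pi bond to be weak beside the single bond it replaces, so the opening should be endergonic.

B: What did it make of the substituents?

A: It expected the methyl groups on C8 to stabilise the new double bond. It expected the ortho-fluorophenyl group to give the open form little extra stabilisation.

B: And the height of the barrier?

A: The barrier should lie above that of the oxygen analogue. The forecaster reasoned that sulfur's poorer pi overlap would leave the transition state less stabilised.

B: What would the transition state look like?

A: S6-C8 should be stretched beyond a normal single bond and stop short of full separation. The forecaster concluded that an uphill reaction should have a late transition state.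

B: Then let us go to the calculation. What are its terms for the energies?

A: Unless something else is named, barriers are counted from the minimum at the reactant end of the path and given in free energy (low modes after Grimme, 1 atm), in the gas phase, at B3LYP-D3(BJ)/def2-SVP. The ring opening has a barrier that comes to 20.8 kcal/mol above the minimum at the reactant end of the path, in free energy (low modes after Grimme, 1 atm) at B3LYP-D3(BJ)/def2-SVP in the gas phase. Against that height, the blind forecast of 28.0 kcal/mol for the barrier in free energy (low modes after Grimme, 1 atm) above the minimum at the reactant end of the path at B3LYP-D3(BJ)/def2-SVP in the gas phase came out 7.2 kcal/mol too high.

B: And the product end of the path?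

A: The calculation gives a reaction energy of 16.3 kcal/mol between the minima at the two ends of the path, in free energy (low modes after Grimme, 1 atm) at B3LYP-D3(BJ)/def2-SVP in the gas phase.

B: What does the path between the two ends look like?

A: The path has a single stage, and the saddle point has a single imaginary frequency of 194i cm-1.

B: How long does the breaking bond get?

A: The optimised ring has S6-C8 measuring 1.87 Å at the reactant end of the path, and the saddle point has S6-C8 measuring 2.69 Å at the transition state. The forecast of 2.35 Å for S6-C8 came out 0.34 Å too short.

B: Which measures do we use for the electrons?

A: Bond orders are Wiberg bond orders in the IAO basis and charges are IAO charges. On sulfur the path shows a charge of 0.17 e on S6 at the reactant end of the path and a charge of -0.07 e on S6 at the transition state. On the saturated ring carbon it shows a charge of 0.00 e on C8 at the reactant end of the path and a charge of 0.13 e on C8 at the transition state.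

B: What about the bonds around the ring at the saddle point?

A: The three bonds headed for double-bond status carry a bond order of 1.58 for S6-C2, a bond order of 1.43 for C8-C3 and a bond order of 1.47 for C4-C1. The two ring double bonds as drawn carry a bond order of 1.30 for C3-C4 and a bond order of 1.35 for C1-C2.

B: And the bond that breaks?

A: The saddle point has a bond order of 0.26 for S6-C8, and S6-C8 has covered 76% of the way to its product bond order.

B: Where on the path does that put the saddle point?

A: The blind forecast that the transition state would be late holds: this is a late transition state. On the same geometries the more reliable ωB97M-V/def2-TZVP puts this step's barrier 7.7 kcal/mol higher than B3LYP-D3(BJ)/def2-SVP does. ωB97M-V/def2-TZVP also gives this step a reaction energy of +21.3 kcal/mol in free energy.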